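`CC/[C:9](=[C:3](\C)[CH-:1][N+:5](C)=[CH2:8])[CH3:4]`

Student: In this hydrogen shift, how far has H4 got between C4 and C8 at the transition state, and what does the passage cost?

Tutor: Start with the drawing: `CC/[C:9](=[C:3](\C)[CH-:1][N+:5](C)=[CH2:8])[CH3:4]>>CC[C:9](/[C:3](C)=[CH:1]\[N:5](C)[CH3:8])=[CH2:4]`. As drawn, from left to right, this step is a [1,6] shift of hydrogen from a methyl group, cis to the dipole on the far carbon of the vinyl group, to the methylene end of a vinyl azomethine ylide, giving an N-methyl-1-aminodiene.

Read the left side atom by atom. C4 is the methyl carbon holding H4, and it sits on C9, which also carries an ethyl group. C9 is double-bonded to C3, and C3 carries a methyl group and is joined to C1. C1 bears the formal negative charge. It is bonded to N5, which bears the formal positive charge, a methyl group and a double bond to the methylene carbon C8.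

Now set the right side beside it. H4-C4 breaks and H4-C8 forms. C4-C9 rises to a double bond, and so does C3-C1. C9-C3 drops to a single bond, and so does N5-C8. The formal charges are gone from the drawing.

That leaves some open questions. Where does the saddle point lie between the two ends? Does H4 take on charge as it crosses? How high is the climb, and where does the step finish?

Take the geometry. At the saddle point the optimised structure has lengths of 1.51 Å for H4-C8 and 1.28 Å for H4-C4 at the transition state. For scale, the path offers H4-C4 measuring 1.12 Å at the reactant end of the path and H4-C8 measuring 1.11 Å at the product end of the path.

How far has each bond come in its bonding? Here the charges are IAO charges and the bond orders are of Wiberg's kind, in the IAO basis, at B3LYP-D3(BJ)/def2-SVP. H4-C8 stands at 34% of its change in bond order at the transition state, and H4-C4 stands at 36% of its change in bond order. H4-C4 and H4-C8 are about equally far along at the transition state. The two forming and breaking bonds have made 35% of their change in bond order on average at the transition state, and the transition state is early. Along the chain, the saddle point has a C4-C9 bond order of 1.27 at the transition state and a C9-C3 bond order of 1.43.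

And the charge on the travelling atom? The calculation has H4 with a charge of 0.13 e at the reactant end of the path and H4 with a charge of 0.13 e at the transition state. The carbon receiving it shows C8 with a charge of -0.35 e at the reactant end of the path and C8 with a charge of -0.31 e at the transition state. As for the shape of the route, the path runs in one stage.

Now the cost. Unless something else is named, an energy here is an electronic energy at ωB97M-V/def2-TZVP on geometries from B3LYP-D3(BJ)/def2-SVP in the gas phase and a barrier is counted from the minimum at the reactant end of the path. The climb comes out as a 7.0 kcal/mol barrier at ωB97M-V/def2-TZVP//B3LYP-D3(BJ)/def2-SVP in the gas phase, in electronic energy, above the minimum at the reactant end of the path. The step closes with a -24.4 kcal/mol reaction energy at ωB97M-V/def2-TZVP//B3LYP-D3(BJ)/def2-SVP in the gas phase, in electronic energy, between the minima at the two ends of the path.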